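`O=[N+]([O-])c1ccc([C@@H:7]2C[CH:4]=[CH:5][CH:8]=[CH:1]2)cc1`

Student: In this hydrogen shift, how do I follow the hydrogen from one ring carbon to the other, and how high is the climb?

Tutor: Begin with the bonds. H7-C7 breaks and H7-C4 forms; these are the only two bonds that are made or lost as drawn. The whole change is `O=[N+]([O-])c1ccc([C@@H:7]2C[CH:4]=[CH:5][CH:8]=[CH:1]2)cc1>>O=[N+]([O-])c1ccc([C:7]2=[CH:1][CH:8]=[CH:5][CH2:4]C2)cc1`. The reactant is `O=[N+]([O-])c1ccc([C@@H:7]2C[CH:4]=[CH:5][CH:8]=[CH:1]2)cc1`. In it C7 is a ring carbon that bears H7 and also the nitrophenyl group. C7 is joined to C1, and the chain then runs on through C8 and C5 to C4, with one unlabelled methylene carbon closing the six-membered ring between C4 and C7. The drawn double bonds lie between C1 and C8 and between C5 and C4.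

Now the product, `O=[N+]([O-])c1ccc([C:7]2=[CH:1][CH:8]=[CH:5][CH2:4]C2)cc1`. The former H7 stands on C4, and the double bonds are drawn in new places. C7-C1 rises to a double bond and C8-C5 rises to a double bond. C1-C8 drops to a single bond and C5-C4 drops to a single bond. So the diene unit has moved by one position round the ring, and it now begins at the carbon that carries the nitrophenyl group.

That leaves several questions open. Where does H7 stand between its two carbons at different points of the path? Where along the path does the transition state lie? Do the bonds change in one go or in separate phases? How high is the barrier?

Two conventions are needed for what comes next. On the meaning of the bond figures, the bond orders are of Wiberg's kind, in the IAO basis and the charges are IAO charges. On the energies, energies are given in electronic energy at B3LYP-D3(BJ)/def2-SVP in the gas phase, unless something else is named, and a barrier is counted from the minimum at the reactant end of the path.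

Let us walk from the reactant end and keep our eyes on H7 and its two carbon neighbours. 24% into the stretch of the path in which the bonds change, the electronic energy at B3LYP-D3(BJ)/def2-SVP in the gas phase stands at 24.6 kcal/mol above the minimum at the reactant end of the path; H7-C4 is 1.86 Å long (bond order 0.10), H7-C7 is 1.19 Å long (0.78).

The next thing to look for is the top of the path. In the calculation, the transition state comes at 52% of the stretch of the path in which the bonds change. On its character, judged by how far the bond changes have come, the transition state is central.

What about the two bonds to H7 themselves? For the bond that is given up, H7-C7 reaches half of its change at 51% of the stretch of the path in which the bonds change. For the bond that is made, H7-C4 reaches half of its change at 55% of that stretch. As to the shape of the whole event, along the path the bonds change in one stage.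

Now go beyond the top and look at the same three atoms again, H7, C4 and C7, on the product side. 77% into the stretch of the path in which the bonds change, the electronic energy at B3LYP-D3(BJ)/def2-SVP in the gas phase stands at 26.0 kcal/mol above the minimum at the reactant end of the path; H7-C4 is 1.25 Å long (bond order 0.75), H7-C7 is 1.79 Å long (0.13).

Student: And the height of the top itself?

Tutor: For the path we have just walked, the computed saddle point gives a 38.5 kcal/mol barrier in electronic energy above the minimum at the reactant end of the path at B3LYP-D3(BJ)/def2-SVP in the gas phase. A second energy evaluation on the same geometries yields a 41.1 kcal/mol barrier in electronic energy above the minimum at the reactant end of the path at ωB97M-V/def2-TZVP//B3LYP-D3(BJ)/def2-SVP in the gas phase.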